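Which bonds have to be made and which broken in `[H]/[N:3]=[C:8](/C=C)O[CH2:2][CH2:6][OH:1]>>C=C[C:8]1([NH2:3])O[CH2:2]1.[O:1]=[CH2:6]`? Read the labels with me: C2-C8 and N3-H1 form, while C2-C6 and O1-H1 break. Steps of two public data sets, computed anew, with the same pattern of forming, breaking and order-changing bonds between the same elements make up its class.

What are you looking at on the left? Start at N3. This nitrogen bears one hydrogen and stands in a double bond to C8. C8 bears a vinyl group and an oxygen atom that has no label of its own. That oxygen leads on to C2, a methylene carbon with two hydrogens, and C2 is joined to C6, a second methylene carbon. C6 bears the hydroxyl group, O1 with its hydrogen H1. You have one open chain, then: an imidate whose oxygen carries a hydroxyethyl group.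

Where does H1 go? It passes from O1 to N3, and C8-N3 drops to a single bond. What becomes of O1 and C6? C2-C6 is lost, C6-O1 rises to a double bond, and these two atoms with their two hydrogens leave as formaldehyde, `C=O`.

And what shape do the reacting atoms take on the way? At the saddle point C2, C6, O1, H1, N3 and C8 form a ring of six atoms.

What is left on the right-hand side? The other product is `C=C[C:8]1([NH2:3])[CH2:2]O1`, an epoxide. Its new three-membered ring is made of C2, C8 and the unlabelled oxygen, and C8 now bears the vinyl group and an amino group.

Electronic energies in the gas phase, barriers from the minimum at the reactant end of the path; both levels on geometries from B3LYP-D3(BJ)/def2-SVP. -1.9 kcal/mol: by so much this step's barrier moves from B3LYP/def2-SVP, 66.2 kcal/mol, to B3LYP-D3(BJ)/def2-SVP, 64.3 kcal/mol. Eight of ten of the 31 steps of its class computed alike show a move between -1.4 kcal/mol and +0.1 kcal/mol, with a median of -0.7 kcal/mol: this step lies under the lower end of that span. Add the class's median to a barrier at B3LYP/def2-SVP: in eight of ten or more of these steps the sum lay within 0.8 kcal/mol of the barrier at B3LYP-D3(BJ)/def2-SVP; on a next step of the class allow for as much. This step's own sum, 65.5 kcal/mol, misses its barrier at B3LYP-D3(BJ)/def2-SVP by 1.2 kcal/mol: more than the allowance; with nothing added the two barriers lie 1.9 kcal/mol apart; this step is one of the 31 steps counted.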